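`CC(C)[C@@H]1[C@@H](C)[C@@H:8]2[CH:7]=[N:6][C@@:1]1(C)[N:4]=[N:9]2`

Notes on this step, drawing first. C1 carries a methyl group and sits next to the ring carbon with the isopropyl group, while C8 carries a hydrogen and sits next to the ring carbon with the other methyl group. C1 and C8 are the bridgeheads. Three bridges join them: the nitrogen-nitrogen double bond N4-N9, the imine made of N6 and C7, and the saturated two-carbon stretch bearing both alkyl groups. The step as drawn: `CC(C)[C@@H]1[C@@H](C)[C@@H:8]2[CH:7]=[N:6][C@@:1]1(C)[N:4]=[N:9]2>>CC(C)[C@@H]1[C@@H](C)[CH:8]=[CH:7][N:6]=[C:1]1C.[N:9]#[N:4]`.

As drawn, from left to right, this step is a retro-Diels-Alder loss of dinitrogen from the bicyclic adduct of an azine and an alkene.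

C1-N4 and N9-C8 break, C1-N6 rises to a double bond, C7-N6 drops to a single bond, C8-C7 rises to a double bond, and N4-N9 leaves as the triple bond of dinitrogen.

From the structures one would expect the imine bridge to take up the electrons freed at C1 and C8. The forecaster reasoned that this would leave no diradical behind. It concluded that the extrusion could be concerted and should be facile. For the overall energy, the forecaster argued that dinitrogen and the new conjugation should make the step run downhill. The forecaster assumed that opening the bicycle would add to that. It thought the loss of two carbon-nitrogen sigma bonds the one cost against it.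

So, how high is the climb? The level is ωB97M-V/def2-TZVP//B3LYP-D3(BJ)/def2-SVP in the gas phase and the energies are given in electronic energy, unless something else is named; a barrier is counted from the reactant at its lowest located minimum. The calculation finds a 10.2 kcal/mol barrier in electronic energy above the reactant at its lowest located minimum at ωB97M-V/def2-TZVP//B3LYP-D3(BJ)/def2-SVP in the gas phase. The blind forecast of 20.0 kcal/mol for the barrier in electronic energy above the reactant at its lowest located minimum at ωB97M-V/def2-TZVP//B3LYP-D3(BJ)/def2-SVP in the gas phase came out 9.8 kcal/mol too high.

Now the kinds of energy, starting from that bare value. Next stands an 8.3 kcal/mol barrier in electronic energy with zero-point energy above the reactant at its lowest located minimum at ωB97M-V/def2-TZVP//B3LYP-D3(BJ)/def2-SVP in the gas phase. Beside it comes an 8.6 kcal/mol barrier in enthalpy above the reactant at its lowest located minimum at ωB97M-V/def2-TZVP//B3LYP-D3(BJ)/def2-SVP in the gas phase. Then the free energies open with an 8.0 kcal/mol barrier in free energy (harmonic, 1 atm) above the reactant at its lowest located minimum at ωB97M-V/def2-TZVP//B3LYP-D3(BJ)/def2-SVP in the gas phase. The treatment of the soft vibrations gives an 8.0 kcal/mol barrier in free energy (low modes after Grimme, 1 atm) above the reactant at its lowest located minimum at ωB97M-V/def2-TZVP//B3LYP-D3(BJ)/def2-SVP in the gas phase. The standard state of a free energy for a dissolved species is the reference condition at which it is counted, and the molar one takes each species at unit concentration. The two molar versions are an 8.0 kcal/mol barrier in free energy (harmonic, 1 M) above the reactant at its lowest located minimum at ωB97M-V/def2-TZVP//B3LYP-D3(BJ)/def2-SVP in the gas phase and an 8.0 kcal/mol barrier in free energy (low modes after Grimme, 1 M) above the reactant at its lowest located minimum at ωB97M-V/def2-TZVP//B3LYP-D3(BJ)/def2-SVP in the gas phase.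

Next, the methods side by side: on the geometries optimised at B3LYP-D3(BJ)/def2-SVP, the saddle point's and those of the minima on both sides, the barrier in electronic energy above the reactant at its lowest located minimum in the gas phase comes to 6.9 kcal/mol at B3LYP-D3(BJ)/def2-SVP, 6.5 kcal/mol at B3LYP/6-31G(d), 8.8 kcal/mol at M06-2X/def2-TZVP, 10.4 kcal/mol at PBE0-D3(BJ)/def2-SVP and 10.2 kcal/mol at ωB97M-V/def2-TZVP. Shift by shift, going from B3LYP-D3(BJ)/def2-SVP to B3LYP/6-31G(d)//B3LYP-D3(BJ)/def2-SVP, in electronic energy in the gas phase, moves the barrier, counted from the reactant at its lowest located minimum, by 0.4 kcal/mol, which counts as about the same. Then, going from B3LYP-D3(BJ)/def2-SVP to M06-2X/def2-TZVP//B3LYP-D3(BJ)/def2-SVP, in electronic energy in the gas phase, raises the barrier, counted from the reactant at its lowest located minimum, by 1.9 kcal/mol. Finally, going from B3LYP-D3(BJ)/def2-SVP to PBE0-D3(BJ)/def2-SVP//B3LYP-D3(BJ)/def2-SVP, in electronic energy in the gas phase, raises the barrier, counted from the reactant at its lowest located minimum, by 3.5 kcal/mol.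

Continuum solvent goes last. For the nonpolar case, going from the gas phase to a conductor-like polarizable continuum model of toluene at B3LYP-D3(BJ)/def2-SVP, in electronic energy, moves the barrier, counted from the reactant at its lowest located minimum, by 0.9 kcal/mol, which counts as about the same, and going from the gas phase to the SMD (solvation model based on density) continuum model of toluene at B3LYP-D3(BJ)/def2-SVP, in electronic energy, moves the barrier, counted from the reactant at its lowest located minimum, by 1.0 kcal/mol, which counts as about the same. For the polar case, going from the gas phase to a conductor-like polarizable continuum model of acetonitrile at B3LYP-D3(BJ)/def2-SVP, in electronic energy, raises the barrier, counted from the reactant at its lowest located minimum, by 1.6 kcal/mol, and going from the gas phase to the SMD (solvation model based on density) continuum model of acetonitrile at B3LYP-D3(BJ)/def2-SVP, in electronic energy, raises the barrier, counted from the reactant at its lowest located minimum, by 2.0 kcal/mol.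

Now where the step leads. The path closes with a reaction energy of -35.8 kcal/mol in electronic energy between the minima at the two ends of the path at ωB97M-V/def2-TZVP//B3LYP-D3(BJ)/def2-SVP in the gas phase. The optimisation method has a reaction energy of -33.7 kcal/mol in electronic energy between the minima at the two ends of the path at B3LYP-D3(BJ)/def2-SVP in the gas phase. The products give a reaction energy of -34.0 kcal/mol in electronic energy between the separate, relaxed molecules of the two sides at ωB97M-V/def2-TZVP//B3LYP-D3(BJ)/def2-SVP in the gas phase. The blind forecast of -55.0 kcal/mol for the reaction energy in electronic energy between the separate, relaxed molecules of the two sides at ωB97M-V/def2-TZVP//B3LYP-D3(BJ)/def2-SVP in the gas phase came out 21.0 kcal/mol too low.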